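The bonds to be made and changed run between the labelled atoms of `C[Si](C)(C)[CH:3]=[N+:1]=[N-:6].COC[CH:8]=[CH2:5]>>COC[C@H:8]1[N:6]=[N:1][C@H:3]([Si](C)(C)C)[CH2:5]1`. C3-C5 forms, and N6-C8 forms. C3-N1 drops to a single bond, and C5-C8 drops to a single bond. N1-N6 is drawn as a double bond on both sides of the arrow. The step drawn here, read from left to right, is a 1,3-dipolar cycloaddition of a diazo compound to an alkene.

The diazo compound, `C[Si](C)(C)[CH:3]=[N+:1]=[N-:6]`, is trimethylsilyldiazomethane. Its three reacting atoms form the chain C3, N1, N6. N1 carries the formal positive charge. N6 carries the formal negative charge and stands at the open end of the chain, with no substituent on it. C3 bears one hydrogen and the trimethylsilyl group, so a silicon atom is bonded directly to a reacting carbon, and three methyl groups sit on that silicon.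

The alkene, `COC[CH:8]=[CH2:5]`, is allyl methyl ether. C5 is its terminal methylene, with two hydrogens and no other group. C8 bears one hydrogen and the methoxymethyl group, which is attached through its methylene carbon. The ether oxygen is bonded to that methylene carbon and carries a methyl group, so the oxygen stands next to C8's substituent carbon and is not on C8 itself.

The pairing as drawn joins the diazo carbon C3 to the unsubstituted alkene end C5, and the terminal nitrogen N6 to the substituted alkene end C8. The product, `COC[C@H:8]1[N:6]=[N:1][C@H:3]([Si](C)(C)C)[CH2:5]1`, has a ring of five atoms, in the order C3, N1, N6, C8, C5. It carries no formal charges. N1 and N6 are joined by a double bond within that ring. C3 keeps its hydrogen and the trimethylsilyl group, and C8 keeps its hydrogen and the methoxymethyl group. C5 is a ring methylene lying between these two substituted carbons, and each of them is bonded to one ring nitrogen. Both C3 and C8 are drawn as stereocentres. At the saddle point, the reacting atoms C3, N1, N6, C8 and C5 form a ring of five atoms.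

How far a bond has come means the share that it has made of its change in Wiberg bond order between the path's two ends; energies are electronic, at B3LYP-D3(BJ)/def2-SVP, in the gas phase, counted from the complex of the two partners. This step's barrier is 17.4 kcal/mol and its reaction energy -24.1 kcal/mol. The saddle point in numbers: C3-C5 2.21 Å (bond order 0.39) and N6-C8 2.24 Å (bond order 0.32). 36%: so far, on the mean, the two forming bonds have come at the saddle point; over 621 steps of the class, computed alike, the median is 34%, and the middle eight tenths run from 27% to 39%: this step lies inside that span. Halved at the median of their reaction energies, -23.6 kcal/mol, these steps show a median of 32% at the saddle points of the more downhill half and of 37% in the other half: in this class the bonds have come less far at the saddle points of the more downhill steps; this step is of the more downhill half. Three classes, computed alike and ordered by their median reaction energies, each with that median and, behind it, the median of how far the bonds have come at its saddle points: 50 steps of the kind a diimide reduction of an alkyne: -90.0 kcal/mol, 14%; this step's own class, 621 steps: -23.6 kcal/mol, 34%; 390 steps of the kind a cheletropic loss of sulfur dioxide from a 3-sulfolene to a diene: +1.1 kcal/mol, 54%. At the more reliable ωB97M-V/def2-TZVP the median reaction energy for this step's class would be about -32 kcal/mol in place of -23.6 kcal/mol. At ωB97M-V/def2-TZVP the median reaction energy for the cheletropic loss of sulfur dioxide from a 3-sulfolene to a diene would be about +14 kcal/mol in place of +1.1 kcal/mol.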